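Student: Which bonds change in this step, and what stands on each side of it?

Tutor: Start with the groups in the drawing, `[SiH3:2][CH2:7][CH2:3][F:8]>>[SiH3:2][F:8].[CH2:7]=[CH2:3]`. A silyl group with its silicon, Si2, sits on C7, a fluorine, F8, sits on C3, and C7 and C3 are bonded to each other. On the left stands one molecule, `FCC[SiH3]`, a two-carbon chain with silicon at one end and fluorine at the other. On the right stand two molecules: fluorosilane, `F[SiH3]`, and ethene, `C=C`.

As drawn, from left to right, this step is a four-centre beta-elimination of a 2-substituted ethylsilane.

The product side has one new bond, Si2-F8, which joins the silicon directly to the fluorine. Two bonds are gone: Si2-C7, which tied the silyl group to its carbon, and C3-F8, which tied the fluorine to the other carbon. C7-C3 rises to a double bond in the ethene. C7 and C3 are both methylene carbons, and hydrogens alone fill the remaining places on the silicon.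

Both reaction energies are differences between the separate, relaxed molecules of the two sides, product side less reactant side; in this class one molecule becomes two; the level is B3LYP-D3(BJ)/def2-SVP in the gas phase, for geometries and harmonic frequencies too. This step's reaction energy is -7.3 kcal/mol in electronic energy and -10.4 kcal/mol with zero-point energy: a correction of -3.1 kcal/mol. Every vibration keeps some energy even at absolute zero, its zero-point energy; where one molecule splits, some of its vibrations turn into translation and rotation of the two parts, which takes from the product side's zero-point energy. Whatever the class, over 8,144 computed steps in which one molecule becomes two, the largest with 24 non-hydrogen atoms, the middle one of the corrections is -3.8 kcal/mol; four in five stay between -5.0 kcal/mol and -2.4 kcal/mol; for any such step of a class not counted here: take 3.8 kcal/mol off its electronic reaction energy; margin 1.4 kcal/mol. Within the class, over 158 counted steps, the correction has its median at -2.2 kcal/mol; -3.1 kcal/mol to -1.8 kcal/mol holds four of five; the step told here stands at the lower end of that range. The finer rule puts the reaction energy with zero-point energy of a further step of the class at its electronic reaction energy less 2.2 kcal/mol, margin 0.9 kcal/mol, as far as that range reaches from the median; such a margin covers the correction alone and says nothing of how accurate either reaction energy is. On this step, by the count of molecules alone, -7.3 kcal/mol less 3.8 kcal/mol gives -11.1 kcal/mol, 0.7 kcal/mol from the computed -10.4 kcal/mol: inside the count's margin of 1.4 kcal/mol. Worked with the class's median, -7.3 kcal/mol less 2.2 kcal/mol comes to -9.5 kcal/mol, 0.9 kcal/mol from the computed -10.4 kcal/mol, inside the class's margin of 0.9 kcal/mol; here the coarser rule comes nearer.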